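At the reactant end of the path, before any bond has started to change, there are two separate molecules: the azide `COCN=[N+]=[N-]` and the alkyne `CC#Cc1ncco1`. The step as drawn runs `COC[N:2]=[N+:7]=[N-:4].C[C:8]#[C:3]c1ncco1>>COC[n:2]1[n:7][n:4][c:3](-c2ncco2)[c:8]1C`. As drawn, from left to right, this step is a 1,3-dipolar cycloaddition of an azide to an alkyne.

The azide is a chain of three nitrogen atoms. N2 carries the organic substituent, N7 stands in the middle of the chain with a formal positive charge, and N4 is the terminal atom with a formal negative charge. The substituent on N2 is a methoxymethyl group: a methylene carbon joined to N2 and to an ether oxygen, and that oxygen bears a methyl group. The two ends of the chain are therefore different as drawn, one substituted and one bare.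

The two ends of the alkyne are different as well. C8 bears a methyl group. C3 bears an oxazole ring, a five-membered ring attached through the carbon that lies between its nitrogen and its oxygen. The triple bond C8-C3 joins these two carbons.

Two bonds form in this step: N2-C8 and N4-C3. Each joins one end of the azide chain to one carbon of the alkyne, and the substituted nitrogen is paired with the methyl-bearing carbon. No atom leaves either molecule, and the product `COC[n:2]1[n:7][n:4][c:3](-c2ncco2)[c:8]1C` holds every atom of both. Its triazole ring contains five atoms: N2, N7, N4, C3 and C8. The connections N2-N7, N7-N4 and C8-C3 remain in place as bonds of that ring. The methoxymethyl group stays on N2, with the methyl group on the neighbouring C8. The oxazole ring stays on C3, which is now bonded to N4.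

At the saddle point, the reacting atoms form a ring of five atoms. The drawn structures fix which atoms end up joined. How far the two new bonds have come at the saddle point, and where that places this step among the steps of its class, is a matter for the path.

How far a bond has come means the share that it has made of its change in Wiberg bond order between the path's two ends; energies are electronic, at B3LYP-D3(BJ)/def2-SVP, in the gas phase, counted from the complex of the two partners. This step's barrier is 21.1 kcal/mol and its reaction energy -67.6 kcal/mol. The saddle point has N2-C8 at 2.20 Å (bond order 0.27) and N4-C3 at 2.23 Å (bond order 0.27). There the two forming bonds have come 21% of their way on the mean; in its class, 204 steps computed alike, the median is 22% and eight of ten lie between 21% and 24%: this step lies at the lower edge of that span, within a point of its end. Cut in two at their median reaction energy, -66.6 kcal/mol, these steps stand so: the more downhill half has its saddle points at a median of 21%, the other half at 22%: within a point of each other: in this class the two halves do not part; this step is of the more downhill half. Three classes computed alike, in the order of their median reaction energies, each with that median and with the median of how far the bonds have come at its saddle points: this step's own class, 204 steps: -66.6 kcal/mol, 22%; 64 steps of the kind a 1,3-dipolar cycloaddition of a diazo compound to a thiocarbonyl group: -21.1 kcal/mol, 32%; 709 steps of the kind an electrocyclic ring opening of a cyclobutenone to a vinylketene: -1.0 kcal/mol, 59%. Within 2 points of the median of this step's class: there lie eight of ten or more of its steps, and so much a next step of the class has to allow for.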